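`C[C@H:6]1[CH:4]=[C:2](c2ccc([N+](=O)[O-])cc2)[CH2:8][C:9]1=[O:7]`

Two bonds have to break, C6-C9 and C8-C9, and no bond has to be made between atoms that were apart: `C[C@H:6]1[CH:4]=[C:2](c2ccc([N+](=O)[O-])cc2)[CH2:8][C:9]1=[O:7]>>C/[CH:6]=[CH:4]/[C:2](c1ccc([N+](=O)[O-])cc1)=[CH2:8].[C-:9]#[O+:7]`. As drawn, from left to right, this step is a cheletropic loss of carbon monoxide from a cyclic ketone to a diene.

What are you starting from? You are looking at a five-membered ring of carbon atoms, running C9, C6, C4, C2, C8 and back to C9. C9 is the ketone carbon, and O7 is its oxygen. C6 is a stereocentre bearing a methyl group and one hydrogen. C4 bears one hydrogen and is joined to C2 by the double bond of the ring. C2 bears the aryl group, a benzene ring with a nitro group para to the point of attachment. C8 is a methylene group, with two hydrogens, standing between C2 and C9.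

What becomes of C9? It loses both of its carbon neighbours, and O7 is the one atom still bonded to it. C9-O7, drawn double in the ketone, is drawn triple in carbon monoxide, with a formal negative charge on carbon and a formal positive charge on oxygen.

And the other four ring carbons? C6-C4 rises to a double bond, C2-C8 rises to a double bond, and C4-C2 drops to a single bond. The ring is gone, and you now have an open chain with two carbon-carbon double bonds. C6 is no longer a stereocentre: its methyl group stands trans to C2 across the new double bond. C8 is now a terminal methylene group on C2, which still bears the aryl group. The aryl group and its nitro group are drawn identically on both sides.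

B3LYP-D3(BJ)/def2-SVP, gas phase, for energies, geometries and harmonic frequencies alike; in this class one molecule passes through the saddle point, and both barriers count from the reactant at its lowest located minimum. Zero-point energy is what a molecule's vibrations keep at absolute zero; a barrier takes in its change from starting point to saddle point. 52.4 kcal/mol in electronic energy, 49.8 kcal/mol with zero-point energy: a correction of -2.6 kcal/mol. 383 reactions counted for the class: a median correction of -2.5 kcal/mol, four in five between -2.8 kcal/mol and -2.3 kcal/mol. A margin of 0.3 kcal/mol around the electronic barrier less 2.5 kcal/mol took in at least four in five of these reactions: keep it for a further reaction. 52.4 kcal/mol less 2.5 kcal/mol leaves 49.9 kcal/mol; computed: 49.8 kcal/mol; the gap, 0.1 kcal/mol, lies inside the margin.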